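I begin with the drawing. `[Rh+2:6]<-1<-2<-3<-4([O:2]C(C)=[O:1])(<-[c-]5(C)[c]1(C)[c]4(C)[c]2(C)[c]53C)<-[n:5]1c(nccc1-c1ccnc[cH:3]1)C>>[Rh+2:6]<-1<-2<-3<-4<-5([c:3]6cnccc6-c6[n:5]1c(C)ncc6)(<-[O:2]=C([OH:1])C)<-[c]1([c]2(C)[c]3([c-]5(C)[c]14C)C)C` a neural network potential named OrbMol v2 provided both geometries and energies. I walk inward from the pyridine nitrogen. Past a ring carbon with its hydrogen I reach C3, which carries H3. The next ring carbon carries the pyrimidine ring. That ring has N5 on Rh6, and a methyl group sits on the carbon between its two nitrogens. Now I am at the metal. The ligands of Rh6 at the start include pentamethylcyclopentadienyl and acetate. The ring of five carbons has a methyl group on each carbon. The acetate reaches Rh6 through O2, and O1 is its other oxygen. At the start C3 touches Rh6, a contact that is not drawn. I look at what the step does. The step is a carbon-hydrogen cleavage at rhodium in which a bound carboxylate takes the hydrogen. In the drawing Rh6-C3 and H3-O1 form while C3-H3 breaks. After the step, acetic acid stays on Rh6 through O2, and Rh6, C3 and N5 belong to a ring of five atoms. The whole is a cation with one charge, treated without a counterion.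

Given the structures, the kind of step and a remark on the starting form, and no number, the forecaster judged the start well organised, with the acetate held by one end, O1 free to reach H3, and the biaryl already twisted toward the metal. Opening a chelated acetate and bringing in the arene seemed already paid for, which pointed to a modest barrier, lower than one counted from a doubly bound acetate. The cationic rhodium looked electrophilic enough to accept the carbon-hydrogen sigma electrons, and the electron-poor pyridine ring made H3 acidic enough for the basic O1. The forecaster pictured the saddle as a six-membered, ambiphilic arrangement, with the metal-carbon bond nearly formed and the hydrogen roughly shared between C3 and O1. At the end of the step, a strong bond from rhodium to the aryl carbon and a five-membered chelate stood against the flattening of the biaryl and the swap of anionic acetate for a weaker neutral acid. These seemed roughly to cancel, leaving the step close to thermoneutral and slightly downhill.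

Now I turn to the calculation. OrbMol v2 aims to copy ωB97M-V/def2-TZVPD; a small network trained at this level on similar steps corrected its electronic energies. The electronic energies contain no zero-point energy, and a hydrogen moves in this step. Values are gas-phase electronic energy, measured from the first minimum. I read off a saddle point 6.3 kcal/mol above the start. One initial conformer stands behind the barrier. The barrier counts from the form with one free carboxylate arm, not from the chelate. The forecast of 10.0 kcal/mol for the barrier came out 3.7 kcal/mol too high. Counted from the start, the final form is 9.9 kcal/mol lower. The guess of -1.5 kcal/mol for end minus start was 8.4 kcal/mol too high. I turn to the atoms. First I follow the ring carbon toward the metal. At the transition state Rh6-C3 is 2.22 Å; it is 2.58 Å before the step and 2.03 Å after the step. For Rh6-C3 at the saddle point the guess was 2.18 Å, 0.04 Å too short. Where is H3 at each point? Before the step C3-H3 is 1.09 Å, at the transition state 1.32 Å. For C3-H3 in the transition structure the guess came to 1.34 Å, 0.02 Å too long. H3-O1 runs from 1.32 Å in the transition state to 0.98 Å after the step. What angle does the transfer make? At the saddle point the angle C3-H3-O1 comes to 167°. I check the other two atoms on the metal. At the saddle point Rh6-O2 stands at 2.10 Å; it is 2.04 Å before the step and 2.17 Å after the step. At the saddle point Rh6-N5 comes to 2.14 Å; it is 2.16 Å before the step and 2.13 Å after the step. Then I read the angles around Rh6. At the transition state the angle O2-Rh6-C3 comes to 100°. The angle N5-Rh6-C3 passes from 77° in the transition state to 78° after the step. I note one limit before I stop. Only this step of the cycle was calculated.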